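`C[C:1](=[O:5])/[CH:3]=[CH:7]\[O:2][C:6](C)=O`

O5-C6 has to be made and O2-C6 has to be broken in `C[C:1](=[O:5])/[CH:3]=[CH:7]\[O:2][C:6](C)=O>>C/[C:1]([O:5][C:6](C)=O)=[CH:3]/[CH:7]=[O:2]`. The step drawn here, read from left to right, is a 1,5-shift of an acyl group between the two oxygens of an enol ester of a 1,3-dicarbonyl compound.

Start with the reactant. Its chain runs O5, C1, C3, C7, O2: five atoms with an oxygen at each end. C1 is a ketone carbon; it bears a methyl group, a double bond to O5 and a single bond to C3. C3 and C7 each carry one hydrogen and share a carbon-carbon double bond, with C1 and O2 cis across it as drawn. O2 is the single-bonded oxygen on C7, and it links the chain to the acyl carbon C6. C6 bears a methyl group and a carbonyl oxygen. That carbonyl oxygen has no label, and its bond to C6 stays as it is. O5 is bonded to C1 alone. The molecule is neutral, has no formal charge on any atom and holds no ring.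

The acyl group has to leave O2 and end up on O5. O5-C6 forms and O2-C6 breaks, and C6 keeps its methyl group and its carbonyl oxygen. Four further bonds change order along the chain. O5-C1 drops to a single bond. C1-C3 rises to a double bond. C3-C7 drops to a single bond. C7-O2 rises to a double bond. The two methyl groups and the hydrogens on C3 and C7 stay where they are.

New in the product: O5 is now the ester oxygen between C1 and C6. C1 bears its methyl group, O5 and a double bond to C3, with O5 and C7 cis across that bond as drawn. C7 is an aldehyde carbon, with its hydrogen and a double bond to O2, and O2 has lost its link to the acyl group.

Counted from the reactant at its lowest located minimum; in this class one molecule passes through the saddle point; all at B3LYP-D3(BJ)/def2-SVP, geometries and harmonic frequencies too, as an ideal gas at 298.15 K and 1 atm. Added here are the changes in zero-point energy and thermal enthalpy and the entropy term, which is minus the temperature times the change in entropy. In electronic energy 13.5 kcal/mol, in free energy 15.1 kcal/mol: this reaction's correction comes to +1.6 kcal/mol. One molecule keeps its translation and nearly all its rotation: the entropy term alone comes to +2.7 kcal/mol. In the 213 reactions counted for this class the median correction is +0.7 kcal/mol, four in five from -0.2 kcal/mol to +1.6 kcal/mol; here it lies at the upper end of that range. A margin of 0.9 kcal/mol around the electronic barrier plus 0.7 kcal/mol took in at least four in five of these reactions: keep it for a further reaction. 13.5 kcal/mol plus 0.7 kcal/mol makes 14.2 kcal/mol; computed: 15.1 kcal/mol; the gap, 0.9 kcal/mol, lies inside the margin.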